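Stand with me at the reactant end of the path, where every bond is still as drawn. One partner is `COC(=O)C[N+:1](=[CH2:3])[O-:8]`. Look at its three-atom unit: the methylene carbon C3 is doubly bonded to N1, N1 carries the formal positive charge, and O8 on N1 carries the formal negative one. N1 also holds a methylene group that leads to a methyl ester. The other partner is `CO[C:4]#[CH:2]`, an alkyne. Its C2 bears a hydrogen, and its C4 bears a methoxy group.

What has to happen to reach `COC(=O)C[N:1]1[CH2:3][CH:2]=[C:4](OC)[O:8]1`? Two bonds form. C3-C2 is a new bond between the two carbon ends, and O8-C4 is a new bond from the oxygen to the carbon with the methoxy group. Inside the partners, C3-N1 drops to a single bond, and the triple bond between C2 and C4 is drawn as a double bond in the product. The product holds a ring of five atoms, made of N1, C3, C2, C4 and O8, and the formal charges are gone.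

That leaves you with questions the drawing cannot answer. Where on the path does the transition state lie? How high is it? And how far has each of the two new bonds come at a given point?

Two conventions, and then we walk. On the bonds, by bond order is meant the Wiberg bond order in the IAO basis. On the energies, what follows is electronic energy at B3LYP-D3(BJ)/def2-SVP in the gas phase wherever nothing else is named, with each barrier counted from the complex of the two partners.

Where do you look on the way up? Look at the two gaps, C3 to C2 and O8 to C4, and at the bond order in each: at 26% of the stretch of the path in which the bonds change the electronic energy at B3LYP-D3(BJ)/def2-SVP in the gas phase is 11.1 kcal/mol above the complex of the two partners, with C3-C2 at 2.31 Å (bond order 0.22), O8-C4 at 2.36 Å (0.16).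

Are we at the top there? As for the summit, the transition state lies at 32% of the stretch of the path in which the bonds change. Judged by how far the bond changes have come, the transition state is early. The reacting atoms form a ring of five atoms at that point, and the climb to it comes out as a barrier of 11.7 kcal/mol in electronic energy above the complex of the two partners at B3LYP-D3(BJ)/def2-SVP in the gas phase. Does a second method on the same geometry give its own height? It does, namely a barrier of 14.6 kcal/mol in electronic energy above the complex of the two partners at ωB97M-V/def2-TZVP//B3LYP-D3(BJ)/def2-SVP in the gas phase.

How is the path built beyond the top? In the calculation, the path has a single stage. For the progress of each new bond there are two markers: C3-C2 is half changed at 44% of the stretch of the path in which the bonds change, and O8-C4 is half changed at 59% of that stretch.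

Now go on to the product end and look at the same two distances once again, this time as bonds of the ring: at 96% of the stretch of the path in which the bonds change the electronic energy at B3LYP-D3(BJ)/def2-SVP in the gas phase is 44.7 kcal/mol below the complex of the two partners, with C3-C2 at 1.54 Å (bond order 0.99), O8-C4 at 1.53 Å (0.90).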